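`N[CH2:4][NH:5][CH3:8]`

Groups at the reacting atoms: C4 is a methylene carbon carrying an amino group, C8 is a methyl carbon, and the secondary amine nitrogen N5, with one hydrogen of its own, links the two. The reaction as drawn: `N[CH2:4][NH:5][CH3:8]>>N[CH-:4][NH+:5]=[CH2:8].[H][H]`. A hydrogen-hydrogen bond forms, two carbon-hydrogen bonds break and a carbon-nitrogen single bond becomes a double bond: this step and the other members of its class, steps that start from one molecule, taken from two public data sets and computed anew, share this pattern of bonds. The sorting looks at the changing bonds and at which of them share an atom, at nothing beyond in the molecule; the members hold up to 7 non-hydrogen atoms.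

The reactant `[CH3:8][NH:5][CH2:4]N` is one small open-chain diamine with no formal charge, and the two hydrogens that react sit on different carbons, one on each side of N5: H8 on the methyl carbon C8, H4 on the methylene carbon C4. C8-H8 breaks and C4-H4 breaks, and the new bond H4-H8 forms, which gives molecular hydrogen, `[H][H]`, as a separate product. At the saddle point the reacting atoms C4, H4, H8, C8 and N5 form a ring of five atoms. In the other product, `[CH2:8]=[NH+:5][CH-:4]N`, the new feature is the double bond between C8 and N5: C8-N5 rises to a double bond, and C8 is now a methylene end with two hydrogens. N5 bears one hydrogen and a formal positive charge. C4 bears one hydrogen, the amino group and a formal negative charge.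

Counted from the minimum at the reactant end of the path: electronic energies, gas phase, geometries from B3LYP-D3(BJ)/def2-SVP throughout. The barrier of this step: 66.9 kcal/mol at B3LYP-D3(BJ)/def2-SVP; 75.4 kcal/mol at ωB97M-V/def2-TZVP; the move, +8.5 kcal/mol. Among the 49 steps of its class computed alike the median move is +8.4 kcal/mol; between +6.3 kcal/mol and +10.4 kcal/mol lie eight of ten: this step lies inside that span. To estimate the barrier at ωB97M-V/def2-TZVP of a next step computed alike, take its barrier at B3LYP-D3(BJ)/def2-SVP, add the median of the class and keep 2.1 kcal/mol as allowance; eight of ten or more of the counted steps lay inside. This step's own two misses: 8.5 kcal/mol with nothing added, 0.1 kcal/mol with the median added (75.3 kcal/mol against 75.4 kcal/mol); the second is within the allowance. The 49 steps counted include this step.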